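I start with what the forecaster could see: the structures, the bonds that change, the level and the medium. It had no number from the calculation. I read the same drawing now.

The drawing comes first: `Cl[C:6]([CH:4]=[C:7]=[O:9])=[O:8].Cl[C:5]#[CH:10]>>Cl[c:6]1[cH:4][c:7](=[O:9])[c:5](Cl)[cH:10][o:8]1`.

The step drawn here, read from left to right, is a [4+2] cycloaddition of an alpha-oxoketene with an alkyne to a 4H-pyran-4-one.

Partner A is `[O:9]=[C:7]=[CH:4][C:6](=[O:8])Cl`, which bears C4, C6, C7, O8 and O9, and partner B is `[CH:10]#[C:5]Cl`, which bears C5 and C10.

I walk along the atoms. C6 bears a chlorine and a double bond to O8. C4 joins C6 to C7. C7 carries O9 and is the central carbon of the ketene. C5 bears the other chlorine and a triple bond to C10. Two bonds form: O8-C10 and C7-C5. The drawn product has a six-membered ring. Both chlorines stay on the carbons that bear them.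

Now the forecaster's thinking, step by step. The forecaster reasoned that the central ketene carbon C7 would be strongly electrophilic. It reasoned that the oxygen end would be a weaker nucleophile. The carbon-carbon bond should therefore be well formed at the saddle point, and the O8-C10 distance should stay long. For the barrier the forecaster thought that an acyl ketene would be a reactive partner. It argued that the chlorine on the attacking carbon would give the less favourable polarisation. It assumed that the stiffness of an alkyne would cost further energy. It guessed one barrier by balancing that reactivity against these costs. The forecaster concluded that the transition state would be central, since one bond would be made and the other only beginning.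

I leave that there and go to the calculation, one item at a time.

I begin at the saddle point. It carries a single imaginary frequency of 427i cm-1. The path has a single stage. Now the motion in that mode. C7-C5 makes up 78% of the stretching of the two forming bonds in the imaginary mode, and O8-C10 makes up 22% of the stretching of the two forming bonds in the imaginary mode.

Next the geometry, carbon-carbon bond to begin with. The optimised structure has C7-C5 measuring 2.18 Å at the transition state. The forecast of 2.05 Å for C7-C5 came out 0.13 Å too short, which counts as a hit.

I move to the oxygen side of the ring. There I read O8-C10 measuring 2.16 Å. The forecast of 2.45 Å for O8-C10 came out 0.29 Å too long.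

For scale I look at the other end of the path, where the ring has C7-C5 measuring 1.49 Å at the product end of the path and O8-C10 measuring 1.36 Å.

Lengths are done. I take bond orders now. The bond orders are of Wiberg's kind, in the IAO basis and the charges are IAO charges, at B3LYP-D3(BJ)/def2-SVP. At the saddle point I find a C7-C5 bond order of 0.28 at the transition state and an O8-C10 bond order of 0.20. Inside partner A I see a C6-C4 bond order of 1.25, an O8-C6 bond order of 1.66 and a C4-C7 bond order of 1.42. Now the progress of the new bonds. C7-C5 has covered 28% of the way to its product bond order, and O8-C10 has covered 18% of the way to its product bond order. The two forming bonds have made 23% of their change in bond order on average. The blind forecast that the transition state would be central does not hold: this is an early transition state.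

That settles the look of the saddle point. I turn to energies. What follows is electronic energy at B3LYP-D3(BJ)/def2-TZVP on geometries from B3LYP-D3(BJ)/def2-SVP in the gas phase wherever nothing else is named, with each barrier counted from the complex of the two partners. The whole step carries a reaction energy of -44.9 kcal/mol in electronic energy between the minima at the two ends of the path at B3LYP-D3(BJ)/def2-TZVP//B3LYP-D3(BJ)/def2-SVP in the gas phase.

What does it cost to bend the two partners into shape? The electronic distortion energy of partner B at B3LYP-D3(BJ)/def2-SVP in the gas phase, 15.2 kcal/mol, is smaller than that of partner A, 16.9 kcal/mol. Beside those costs stands an electronic interaction energy of -11.3 kcal/mol between the two distorted partners at the transition state at B3LYP-D3(BJ)/def2-SVP in the gas phase.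

One item remains, the height of the climb. On the geometries optimised at B3LYP-D3(BJ)/def2-SVP, the saddle point's and those of the minima on both sides, the barrier in electronic energy above the complex of the two partners in the gas phase comes to 24.3 kcal/mol at B3LYP-D3(BJ)/def2-SVP, 22.5 kcal/mol at B3LYP-D3(BJ)/6-31G(d), 29.9 kcal/mol at ωB97X-D/def2-SVP, 32.2 kcal/mol at ωB97X-D/def2-TZVP and 26.6 kcal/mol at B3LYP-D3(BJ)/def2-TZVP. The blind forecast of 21.0 kcal/mol for the barrier in electronic energy above the complex of the two partners at B3LYP-D3(BJ)/def2-TZVP//B3LYP-D3(BJ)/def2-SVP in the gas phase came out 5.6 kcal/mol too low.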